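Exam question: trace the step `C=C[N:8]=[N+:1]=[N-:5].C1C[CH:3]=[C:6](C2OCCO2)C1>>C=C[N:8]1[N:1]=[N:5][C@:6]2(C3OCCO3)CCC[C@H:3]12` along its path from the azide and the alkene, and state where its transition state lies and how high it stands.

The ring of atoms in which the bonds change has five members: N8, N1, N5, C6 and C3. Three of them come from the azide, a chain of nitrogens in which N8 carries the vinyl group, N1 bears the formal positive charge and N5 the formal negative one. The other two come from the alkene, whose double bond joins C3 and C6. C3 carries one hydrogen and a ring methylene. C6 carries a ring methylene and the ring carbon that stands between two oxygens. The carbon ring of the alkene has five atoms.

Across the reacting atoms, two bonds form: N8-C3 and N5-C6. N8-N1 drops to a single bond, and C3-C6 drops to a single bond. As drawn, N1 and N5 are joined by a double bond on both sides of the arrow, and the product carries no formal charges. N8 ends up bonded to N1, C3 and the vinyl group. N5 ends up bonded to N1 and C6. C3 and C6 belong to both the new ring and the old carbon ring, so the two rings are fused at C3-C6. The vinyl group and the ring with two oxygens are drawn alike on both sides.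

As drawn, from left to right, this step is a 1,3-dipolar cycloaddition of an azide to an alkene.

Along the path the bonds change in one stage.

Here the level is B3LYP-D3(BJ)/def2-SVP in the gas phase, energies are told in electronic energy and a barrier is measured from the complex of the two partners, save where something else is named. The bond orders are of Wiberg's kind, in the IAO basis.

The bonds to look at are N8-C3 and N5-C6: 26% of the way along the stretch of the path in which the bonds change, the electronic energy at B3LYP-D3(BJ)/def2-SVP in the gas phase lies 15.4 kcal/mol above the complex of the two partners; N8-C3 measures 2.34 Å (bond order 0.16), N5-C6 measures 2.32 Å (0.18).

Where does the transition state lie? 39% of the stretch of the path in which the bonds change lies before the transition state.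

How far have the two forming bonds come there? Early or late is judged here by the bond orders: on average the two forming bonds have come 31% of their way at the transition state (early under 40%, late over 60%), which makes it early; the place on the way, in per cent of the stretch, is a second measure.

How high does the transition state stand? The calculation gives a 16.8 kcal/mol barrier at B3LYP-D3(BJ)/def2-SVP in the gas phase, in electronic energy, above the complex of the two partners. The same saddle point carries a 22.4 kcal/mol barrier at ωB97M-V/def2-TZVP//B3LYP-D3(BJ)/def2-SVP in the gas phase, in electronic energy, above the complex of the two partners.

Beyond the transition state, N8-C3 and N5-C6 are again the bonds to look at: 97% of the way along the stretch of the path in which the bonds change, the electronic energy at B3LYP-D3(BJ)/def2-SVP in the gas phase lies 16.1 kcal/mol below the complex of the two partners; N8-C3 measures 1.61 Å (bond order 0.88), N5-C6 measures 1.55 Å (0.92).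

From the point at 97% of that stretch the energy has 12.4 kcal/mol yet to fall to the minimum at the product end of the path. The step carries a -28.5 kcal/mol reaction energy at B3LYP-D3(BJ)/def2-SVP in the gas phase, in electronic energy, between the minima at the two ends of the path.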